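`C/[N:6]=[NH+:2]\[C-:1](C)C.[CH4:9]`

The bonds to make are C1-C9 and N6-H9 and the bond to break is C9-H9, all read off the labelled reaction `C/[N:6]=[NH+:2]\[C-:1](C)C.[CH4:9]>>C[NH:6][NH:2][C:1](C)(C)[CH3:9]`. This step is classed by the bonds that change in it: a carbon-carbon bond forms, a hydrogen-nitrogen bond forms, a carbon-hydrogen bond breaks and a nitrogen-nitrogen double bond becomes a single bond; the other members are steps that start from two molecules, taken from a public data set and computed anew, that share this pattern. Of a structure only the changing bonds, and which of them have an atom in common, decide on membership; 9 non-hydrogen atoms is the largest member's size. One reactant is methane, `[CH4:9]`, with C9 as its carbon and H9 as one of its four hydrogens. The other reactant, `C/[N:6]=[NH+:2]\[C-:1](C)C`, is an open chain. In it N6 carries a methyl group and is double-bonded to N2, and N2 bears one hydrogen and a formal positive charge and is joined by a single bond to C1. C1 bears two methyl groups and a formal negative charge, so the molecule is neutral overall. The reacting atoms C1 and N6 are the two ends of the three-atom stretch C1, N2, N6, with N2 between them. The methane is split across these two ends: its carbon C9 goes to C1 and its hydrogen H9 goes to N6. In the product, `C[NH:6][NH:2][C:1](C)(C)[CH3:9]`, C1 is a neutral carbon bearing three methyl groups and N2, N6 bears the former H9 beside its methyl group, and a single bond joins the two nitrogens. Neither formal charge remains. On geometries from B3LYP-D3(BJ)/def2-SVP throughout: electronic energies in the gas phase, with barriers from the separated molecules. From B3LYP-D3(BJ)/def2-SVP to ωB97M-V/def2-TZVP this step's barrier goes from 37.5 kcal/mol to 38.7 kcal/mol: by +1.2 kcal/mol. Among the 44 steps of its class computed alike the median move is +2.3 kcal/mol; between +0.8 kcal/mol and +4.4 kcal/mol lie eight of ten: this step lies inside that span. Take the barrier at B3LYP-D3(BJ)/def2-SVP of a next step computed alike and add the median of its class; the barrier at ωB97M-V/def2-TZVP should lie within 2.1 kcal/mol of that: of the steps counted, eight of ten or more bear that out. For this step the sum of 37.5 kcal/mol and the median is 39.8 kcal/mol; the barrier at ωB97M-V/def2-TZVP is 38.7 kcal/mol, 1.1 kcal/mol away, within the allowance; without the median the distance is 1.2 kcal/mol. This step is itself among the 44 steps counted.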